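`COc1ccc(/[CH:3]=[CH:6]\[O:1][CH2:7][C:2]#[CH:9])cc1`

On the left, C3 carries a para-methoxyphenyl ring and is double-bonded to C6, and C6 carries the ether oxygen O1. On the other side of O1 sits the methylene carbon C7. C7 is joined to C2, and C2 is triple-bonded to the terminal carbon C9. The step as drawn is `COc1ccc(/[CH:3]=[CH:6]\[O:1][CH2:7][C:2]#[CH:9])cc1>>COc1ccc([C@H:3]([CH:9]=[C:2]=[CH2:7])[CH:6]=[O:1])cc1`. As drawn, from left to right, this step is a propargyl Claisen-type [3,3]-sigmatropic rearrangement to an allene. Reading the two sides against each other, C3-C9 forms, O1-C7 breaks, C6-O1 rises to a double bond, C3-C6 drops to a single bond and C7-C2 gains double-bond character. In the drawn product C3 carries the aryl ring, the aldehyde carbon C6 and the allene end C9.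

From these structures one would expect the aryl ring on C3 to add to the cost, since C3 should lose its conjugation with the ring as it turns tetrahedral. The forecaster reasoned that the aryl ring and its methoxy group would also steady the charge building at C3. It reasoned that turning the triple bond into an allene would add to the cost, and that the barrier would stand a little above that of a plain aliphatic case. The forecaster expected O1-C7 to loosen ahead of the closing of C3-C9, because the oxygen lone pair would push electron density toward the forming carbonyl. The transition state should sit midway between the two ends, since the step should give off only a modest amount of energy. The forecaster expected a single stage through one transition state, with no plateau on the way.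

Now the calculation. In all that comes next, energies are given in electronic energy at B3LYP-D3(BJ)/def2-SVP in the gas phase, unless something else is named, and a barrier is counted from the minimum at the reactant end of the path. By bond order is meant the Wiberg bond order in the IAO basis.

Watch O1-C7 and C3-C9 on the climb: at 23% of the stretch of the path in which the bonds change the electronic energy at B3LYP-D3(BJ)/def2-SVP in the gas phase is 24.6 kcal/mol above the minimum at the reactant end of the path, with C3-C9 at 2.52 Å (bond order 0.13), O1-C7 at 1.75 Å (0.63).

Where does the transition state lie? The transition state lies at 37% of the stretch of the path in which the bonds change. The blind forecast that the transition state would be central does not hold: judged by how far the bond changes have come, the transition state is early.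

How high is that saddle point? The calculation gives a barrier of 33.2 kcal/mol in electronic energy above the minimum at the reactant end of the path at ωB97M-V/def2-TZVP//B3LYP-D3(BJ)/def2-SVP in the gas phase. Beside it stands a barrier of 27.1 kcal/mol in electronic energy above the minimum at the reactant end of the path at B3LYP-D3(BJ)/def2-SVP in the gas phase. The blind forecast of 30.0 kcal/mol for the barrier in electronic energy above the minimum at the reactant end of the path at B3LYP-D3(BJ)/def2-SVP in the gas phase came out 2.9 kcal/mol too high.

Do the two bonds change together or one after the other? The blind forecast that O1-C7 would change before C3-C9 along the path holds: along the path O1-C7 changes before C3-C9. O1-C7 is half changed at 34% of the stretch of the path in which the bonds change, and C3-C9 is half changed at 58% of that stretch.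

As for the shape of the path, the blind forecast that the path would run in one stage holds: the path runs in one stage.

Then come back to C3-C9 and O1-C7: at 51% of the stretch of the path in which the bonds change the electronic energy at B3LYP-D3(BJ)/def2-SVP in the gas phase is 24.9 kcal/mol above the minimum at the reactant end of the path, with C3-C9 at 2.23 Å (bond order 0.40), O1-C7 at 2.09 Å (0.25).

The point at 51% of that stretch is not the path's end: its energy stands 43.9 kcal/mol above the minimum at the product end of the path. For the whole step there is a reaction energy in electronic energy between the minima at the two ends of the path at B3LYP-D3(BJ)/def2-SVP in the gas phase that comes to -19.0 kcal/mol.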